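At the reactant end of the path stands `[H]/N=[CH:6]/[N:1]=[N:4]/C`, a chain in which the carbon C6 carries the hydrogen H6, is doubly bonded to an imine nitrogen on one side and singly bonded to N1 on the other. N1 in turn is doubly bonded to N4, and N4 bears a methyl group. No atom carries a formal charge. The product is `[H]/N=[C-:6]/[NH+:1]=[N:4]/C`: the same chain of heavy atoms, with the former H6 now on N1. As drawn, C6 is left with a formal negative charge and N1 takes on a formal positive one. The whole change is written `[H]/N=[CH:6]/[N:1]=[N:4]/C>>[H]/N=[C-:6]/[NH+:1]=[N:4]/C`.

Reading the two structures against each other gives the list of events. C6-H6 breaks. N1-H6 forms. C6 and N1 are direct neighbours, so the hydrogen moves from one atom to the atom next to it while the link between these two atoms stays in place. N1-N4 is drawn double on both sides of the arrow.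

Three questions are open. How is H6 shared between C6 and N1 at points along the way? Where in the stretch of bond change does the transition state lie? How high is the barrier?

Two conventions are needed for the answers. For the bonding, charges are IAO charges and bond orders are Wiberg bond orders in the IAO basis. For the energies, the level is B3LYP-D3(BJ)/def2-SVP in the gas phase and the energies are given in electronic energy, unless something else is named; a barrier is counted from the minimum at the reactant end of the path.

The place to look in the molecule is the triangle of C6, N1 and H6: the two distances from the hydrogen to its old and its new partner, and the bond order that goes with each. In the calculation, 47% into the stretch of the path in which the bonds change, the electronic energy at B3LYP-D3(BJ)/def2-SVP in the gas phase stands at 66.2 kcal/mol above the minimum at the reactant end of the path; N1-H6 is 1.37 Å long (bond order 0.32), C6-H6 is 1.43 Å long (0.45). For each of the two bonds there is also a mark along the path. C6-H6 reaches half of its change at 46% of the stretch of the path in which the bonds change. N1-H6 reaches half of its change at 56% of that stretch.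

Next comes the question of the saddle point. According to the computed path, the transition state comes at 59% of that stretch, and judged by how far the bond changes have come, the transition state is late. As for the form of the profile, the path runs in one stage.

The height of the saddle point is the remaining quantity at the top. The optimised structures yield a barrier of 68.8 kcal/mol in electronic energy above the minimum at the reactant end of the path at B3LYP-D3(BJ)/def2-SVP in the gas phase. A single-point energy on the same geometries yields a barrier of 76.7 kcal/mol in electronic energy above the minimum at the reactant end of the path at ωB97M-V/def2-TZVP//B3LYP-D3(BJ)/def2-SVP in the gas phase.

Beyond the saddle point the thing to watch is again H6 and its two distances, now close to the product end, where the drawn structure has the hydrogen on N1 and a bare C6. What remains between C6 and H6 there, and what does the energy stand at? Near the end of the stretch, 94% into the stretch of the path in which the bonds change, the electronic energy at B3LYP-D3(BJ)/def2-SVP in the gas phase stands at 55.0 kcal/mol above the minimum at the reactant end of the path; N1-H6 is 1.08 Å long (bond order 0.78), C6-H6 is 1.73 Å long (0.05).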